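`O[C:5]1([OH:7])CC[CH2:1]1.N=[C:9]=[NH:6]`

Six reacting atoms form a ring at the saddle point of this step: C1, C5, O7, H7, N6 and C9, taken round the ring. The reaction as drawn is `O[C:5]1([OH:7])CC[CH2:1]1.N=[C:9]=[NH:6]>>[H]/N=[C:9](/[NH2:6])[CH2:1]CC[C:5](O)=[O:7]`. The bonds that change in this step: a carbon-carbon bond forms, a hydrogen-nitrogen bond forms, a carbon-carbon bond breaks, a hydrogen-oxygen bond breaks, a carbon-oxygen single bond becomes a double bond and a carbon-nitrogen double bond becomes a single bond; the members of its class, steps that start from two molecules, drawn from a public data set and recomputed here, share this pattern. Membership goes by the changing bonds and by which of them share an atom, not by what else the molecules bear; the largest member has 10 non-hydrogen atoms.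

What are the two molecules? The first is a cyclobutane, a ring of four carbons. C5 is the ring carbon that bears two hydroxyl groups, and O7 with its hydrogen H7 is one of these. C1 is a ring methylene bonded directly to C5, and two further methylene groups complete the ring on the other side. The second molecule is the parent carbodiimide: C9 stands between two nitrogens with a double bond to each, and each nitrogen bears one hydrogen. N6 is one of these nitrogens.

Which bonds change between these atoms? C1-C5 breaks, and the four-membered ring opens. C1-C9 is the new carbon-carbon bond, and it joins the methylene carbon to the central carbon of the second molecule. O7-H7 breaks and N6-H7 forms. C5-O7 rises to a double bond, and C9-N6 drops to a single bond.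

What is new in the product? An open chain of five carbons stands in place of the ring. At one end, C9 bears C1, a double-bonded nitrogen with its hydrogen, and N6, now an amino group with the former H7 as its second hydrogen. At the other end, C5 is the carbon of a carboxylic acid, with O7 as its carbonyl oxygen.

In this class two molecules meet at the saddle point; level, geometries and harmonic frequencies: B3LYP-D3(BJ)/def2-SVP; ideal gases, 298.15 K, 1 atm each; barriers count from the separated molecules. Three terms lead from the electronic barrier to the free energy of activation: zero-point energy, thermal enthalpy, and minus the temperature times the entropy, each as a change. The electronic barrier of this step, 55.7 kcal/mol, becomes 65.3 kcal/mol in free energy: the correction amounts to +9.6 kcal/mol. The entropy term alone comes to +11.2 kcal/mol: at the saddle point two molecules move as one unit, and free motion has turned into vibration. Among 129 steps of this class the correction runs from +9.9 kcal/mol to +12.4 kcal/mol in four cases of five, with +11.1 kcal/mol as its median; the step told here lies under that range. To estimate a further step of this class, add 11.1 kcal/mol to its electronic barrier and expect to be within 1.3 kcal/mol, as for at least four in five counted steps. Checked on this step itself: 66.8 kcal/mol from the rule, 65.3 kcal/mol from the calculation, a distance of 1.5 kcal/mol, outside the margin. B3LYP-D3(BJ)/def2-SVP puts this step's electronic barrier too low: on the same geometries ωB97M-V/def2-TZVP gives 68.7 kcal/mol.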